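Start with the named atoms in this reaction: `c1cc([C:3]#[CH:6])co1.C1CO[BH:2]O1>>c1cc([C:3](=[CH2:6])[B:2]2OCCO2)co1`. C3 is the inner alkyne carbon, and it carries the five-membered ring with its one oxygen. C6 is the end carbon of the alkyne, with one hydrogen of its own. B2 sits in a second five-membered ring, between two oxygens, and it carries H2. Which bonds must change? Read the two sides against each other: C3-B2 forms, C6-H2 forms, and B2-H2 breaks. C3-C6 is drawn triple on the left and double on the right.

As drawn, from left to right, this step is a hydroboration of an alkyne by a free monomeric borane, boron and hydrogen adding to one side over four centres.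

The saddle point of this step and the minima on both sides were optimised at B3LYP-D3(BJ)/def2-SVP, and every other level in this case is a single point on those geometries. So what do you want to know? How high is the barrier, and how far does that number differ from level to level? And what happens to the reaction energy?

The setting, unless another is named: electronic energy, B3LYP-D3(BJ)/def2-SVP, the gas phase, with a barrier measured from the separated molecules. Ask the calculation for the barrier, and one set of structures, the saddle point and the minima on both sides as optimised at B3LYP-D3(BJ)/def2-SVP, gives a barrier in electronic energy above the separated molecules in the gas phase of 30.6 kcal/mol at B3LYP-D3(BJ)/def2-SVP, 39.1 kcal/mol at B3LYP/6-31G(d), 36.6 kcal/mol at B3LYP-D3(BJ)/def2-TZVP, 33.5 kcal/mol at M06-2X/6-311+G(d,p), 31.3 kcal/mol at M06-2X/6-31G(d) and 29.2 kcal/mol at ωB97X-D/def2-SVP.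

Now the two ends of the path. You start from a reaction energy that comes to -52.8 kcal/mol between the separate, relaxed molecules of the two sides, in electronic energy at B3LYP-D3(BJ)/def2-SVP in the gas phase. What of the single points? The first of them yields a reaction energy that comes to -47.6 kcal/mol between the separate, relaxed molecules of the two sides, in electronic energy at B3LYP/6-31G(d)//B3LYP-D3(BJ)/def2-SVP in the gas phase. Next comes a reaction energy that comes to -47.9 kcal/mol between the separate, relaxed molecules of the two sides, in electronic energy at B3LYP-D3(BJ)/def2-TZVP//B3LYP-D3(BJ)/def2-SVP in the gas phase. The pair of levels with the next functional brings a reaction energy that comes to -49.1 kcal/mol between the separate, relaxed molecules of the two sides, in electronic energy at M06-2X/6-311+G(d,p)//B3LYP-D3(BJ)/def2-SVP in the gas phase and a reaction energy that comes to -51.6 kcal/mol between the separate, relaxed molecules of the two sides, in electronic energy at M06-2X/6-31G(d)//B3LYP-D3(BJ)/def2-SVP in the gas phase. The third functional closes the series with a reaction energy that comes to -54.4 kcal/mol between the separate, relaxed molecules of the two sides, in electronic energy at ωB97X-D/def2-SVP//B3LYP-D3(BJ)/def2-SVP in the gas phase.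

Back to the barrier, then. How far does each single point stand from the geometry's own level, and in which direction? Take the levels in the same order as before. For the first single point, going from B3LYP-D3(BJ)/def2-SVP to B3LYP/6-31G(d)//B3LYP-D3(BJ)/def2-SVP, in electronic energy in the gas phase, raises the barrier, counted from the separated molecules, by 8.5 kcal/mol. For the second, going from B3LYP-D3(BJ)/def2-SVP to B3LYP-D3(BJ)/def2-TZVP//B3LYP-D3(BJ)/def2-SVP, in electronic energy in the gas phase, raises the barrier, counted from the separated molecules, by 6.0 kcal/mol. With the next functional, going from B3LYP-D3(BJ)/def2-SVP to M06-2X/6-311+G(d,p)//B3LYP-D3(BJ)/def2-SVP, in electronic energy in the gas phase, raises the barrier, counted from the separated molecules, by 2.9 kcal/mol. On the other basis set of that functional, going from B3LYP-D3(BJ)/def2-SVP to M06-2X/6-31G(d)//B3LYP-D3(BJ)/def2-SVP, in electronic energy in the gas phase, moves the barrier, counted from the separated molecules, by 0.7 kcal/mol: the two values count as about the same. And for the third functional, going from B3LYP-D3(BJ)/def2-SVP to ωB97X-D/def2-SVP//B3LYP-D3(BJ)/def2-SVP, in electronic energy in the gas phase, lowers the barrier, counted from the separated molecules, by 1.4 kcal/mol.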